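Let us read the bonds that change off the drawing: `[H]/N=[C:6](/C)[CH2:7]/[C:4](C)=[N:2]/O>>[H]/N=[C:6](/C)[N:2](O)[C:4](C)=[CH2:7]`. On the left an oxime and an imine, each with a methyl group, hang on one shared methylene group. On the right the imine carbon sits on the hydroxyl-bearing nitrogen, and the methylene has become the end of an alkene. C6-N2 forms, C7-C6 breaks, and the reacting atoms make a ring of four.

Reactant end of the path, transition state, product end: in that order, the Wiberg orders (IAO basis, at B3LYP-D3(BJ)/def2-SVP) of the bonds that change: C6-N2 0.01, 0.57, 1.08; C7-C6 0.99, 0.45, 0.01; C7-C4 1.00, 1.23, 1.83; C4-N2 1.82, 1.55, 1.05. A synchronicity of 1 would mean that the bonds that form or break (C6-N2 and C7-C6) have all gone through the same share of their change in bond order at the transition state; it is 0.97, and the bonds that only change their order are not counted in it.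

Again reactant end, transition state, product end of the path: the labelled atoms' IAO charges, at B3LYP-D3(BJ)/def2-SVP, in e: C6 0.20, 0.25, 0.25; C7 -0.28, -0.43, -0.36; C4 0.15, 0.19, 0.12; N2 -0.14, -0.02, -0.03. C7 is our methylene carbon, held between the imine carbon and the oxime carbon on the left and bound to the oxime carbon alone on the right, and the largest shift toward negative charge among the labelled atoms on the way to the transition state is C7's: 0.15 e. N2 is the oxime nitrogen; it keeps its hydroxyl group throughout and has the imine carbon for a new neighbour on the right, and on the way to the transition state N2 has become more positive by 0.12 e: the largest such shift among the labelled atoms. Signs left aside, there is more charge on the labelled atoms at the transition state than at the reactant end of the path or at the product end. Reactant end of the path, transition state, product end: in that order, the sum of the Wiberg orders of the changing bonds that end at one atom: C7 (C7-C6 and C7-C4): 1.99, 1.68, 1.84, the transition state's the lowest of the three; N2 (C6-N2 and C4-N2): 1.83, 2.12, 2.13, the transition state's neither the lowest nor the highest of the three by as much as 0.10.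

For this migration of the imine carbon from the methylene group to the oxime nitrogen, the calculation gives a barrier in electronic energy above the minimum at the reactant end of the path at ωB97M-V/def2-TZVP//B3LYP-D3(BJ)/def2-SVP in the gas phase that comes to 72.2 kcal/mol.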